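Study notes, one step: `C[C@@:6](c1ccc(O)cc1)([CH2:8][CH:3]=[CH2:4])[CH:9]=[CH2:2]>>C/[C:6](c1ccc(O)cc1)=[CH:9]\[CH2:2][CH2:4][CH:3]=[CH2:8]`.

To the forecaster, C6 was the feature that set this step apart. Reading the drawing, C6 has four carbon neighbours and no hydrogen: the methyl group, the para-hydroxyphenyl ring, the three-carbon arm that starts at C8 and the two-carbon arm that starts at C9.

The step drawn here, read from left to right, is a Cope rearrangement.

Bookkeeping from the drawn structures: C8-C6 breaks and C4-C2 forms. C3-C8 rises to a double bond and C6-C9 rises to a double bond, while C4-C3 drops to a single bond and C9-C2 drops to a single bond. C2 and C4 are the methylene ends of the two double bonds of the reactant, and in the product they are joined as a two-carbon link in the chain. C8 starts as a methylene inside an arm and ends as the methylene end of a terminal double bond. C6 ends as an alkene carbon that still holds the methyl group and the para-hydroxyphenyl ring. The hydroxy group stays as drawn on both sides.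

The forecaster reasoned that the aryl group on C6 should stabilize incipient radical character at that end of the breaking bond. That would pull the saddle point toward a looser, more dissociative geometry. C8-C6 should then be noticeably the longer of the two partial bonds. The forecaster guessed a length for each partial bond on that footing. The forecaster concluded that both partial bonds would be of intermediate length, with neither fully formed nor fully broken, and that the transition state would be central. For the barrier, the forecaster started from the unsubstituted parent. It reasoned that methyl and aryl at the breaking end should bring the climb down from the parent's value. The loss of the quaternary centre was thought to help as well.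

Now the calculation. The path runs in one stage. The saddle point between reactant and product carries a single imaginary frequency of 465i cm-1. At that saddle point the six reacting atoms lie roughly as in the chair form of cyclohexane.

How long are the two partial bonds? Take the breaking bond from its start: the reactant has C8-C6 measuring 1.56 Å at the reactant end of the path. Next comes C8-C6 measuring 2.16 Å at the transition state, and the forecast of 2.25 Å for C8-C6 came out 0.09 Å too long, which counts as a hit. On the forming side the optimised structure has C4-C2 measuring 2.21 Å, and the forecast of 2.05 Å for C4-C2 came out 0.16 Å too short. The path closes with C4-C2 measuring 1.55 Å at the product end of the path. Side by side, C8-C6 at the transition state, 2.16 Å, is shorter than C4-C2, 2.21 Å. Now the motion along the imaginary mode. Of the stretching of the two forming and breaking bonds in the imaginary mode, C4-C2 makes up 57%.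

Bond orders next. The charges are IAO charges and the bond orders are of Wiberg's kind, in the IAO basis, at B3LYP-D3(BJ)/def2-SVP. Inside the ring the calculation has C8-C6 with a bond order of 0.42 at the transition state and C4-C2 with a bond order of 0.38. One pair of ring bonds appears as C4-C3 with a bond order of 1.50 and C9-C2 with a bond order of 1.52. The remaining pair appears as C3-C8 with a bond order of 1.43 and C6-C9 with a bond order of 1.34.

How far along is the transition state? C8-C6 stands at 56% of its change in bond order, while C4-C2 stands at 39% of its change in bond order. On average the two forming and breaking bonds stand at 47% of their change in bond order, and the same structure has a synchronicity of 0.82 at the transition state. The blind forecast that the transition state would be central holds: the transition state is central.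

What about the charges on the four ends of the two partial bonds? Go atom by atom. C4 comes in with -0.29 e on C4 at the reactant end of the path and then -0.26 e on C4 at the transition state. C2 comes in with -0.31 e on C2 at the reactant end of the path and then -0.26 e on C2 at the transition state. C8 comes in with -0.23 e on C8 at the reactant end of the path and then -0.26 e on C8 at the transition state. C6 comes in with 0.04 e on C6 at the reactant end of the path and then 0.04 e on C6 at the transition state.

That leaves the energies. Unless the sentence names something else, read every energy as electronic energy at ωB97M-V/def2-TZVP on geometries from B3LYP-D3(BJ)/def2-SVP in the gas phase and every barrier as measured from the reactant at its lowest located minimum. Across the whole step the calculation has a reaction energy that comes to -3.3 kcal/mol in electronic energy between the reactant and the product, each at its lowest located minimum at ωB97M-V/def2-TZVP//B3LYP-D3(BJ)/def2-SVP in the gas phase.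

Surroundings get a quick check before the height itself. The barrier, counted from the reactant at its lowest located minimum, moves by 0.6 kcal/mol on the way from the gas phase into the SMD (solvation model based on density) continuum model of toluene, at B3LYP-D3(BJ)/def2-SVP, in electronic energy: the two values count as about the same. The barrier, counted from the reactant at its lowest located minimum, moves by 0.9 kcal/mol on the way from the gas phase into the SMD (solvation model based on density) continuum model of acetonitrile, at B3LYP-D3(BJ)/def2-SVP, in electronic energy: the two values count as about the same.

How high is the climb? Level after level on the same structures (the saddle point and the minima on both sides, from B3LYP-D3(BJ)/def2-SVP), the barrier in electronic energy above the reactant at its lowest located minimum in the gas phase reads 29.9 kcal/mol at B3LYP-D3(BJ)/def2-SVP, 35.3 kcal/mol at M06-2X/6-311+G(d,p), 32.3 kcal/mol at PBE0-D3(BJ)/def2-SVP, 37.9 kcal/mol at ωB97X-D/def2-SVP and 37.7 kcal/mol at ωB97M-V/def2-TZVP. The blind forecast of 29.0 kcal/mol for the barrier in electronic energy above the reactant at its lowest located minimum at ωB97M-V/def2-TZVP//B3LYP-D3(BJ)/def2-SVP in the gas phase came out 8.7 kcal/mol too low.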